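Exam question: how far along its path does the saddle point of this step lie, and where does it stand among the steps of its class?

The answer starts from the groups at the reacting atoms as drawn. The diazo compound `COC(=O)[CH:6]=[N+:5]=[N-:3]` has a chain of three reacting atoms, running C6, N5, N3. C6 carries one hydrogen and a methyl ester group, attached through the carbonyl carbon of the ester. N5 carries the formal positive charge, and N3, at the end of the chain, carries the formal negative charge and no substituent. The alkyne `COB(OC)[C:4]#[CH:1]` has its triple bond between C1 and C4. C4 carries boron directly, and that boron carries two methoxy groups, each bonded to it through oxygen. C1 carries one hydrogen. The product is `COB(OC)[C:4]1=[CH:1][C@@H:6](C(=O)OC)[N:5]=[N:3]1`: C6 carries its hydrogen and its ester group and is drawn as a stereocentre, C1 keeps its hydrogen, and C4 keeps the boron with both methoxy groups.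

As drawn, from left to right, this step is a 1,3-dipolar cycloaddition of a diazo compound to an alkyne.

Two bonds form in this step. C6-C1 is a new bond from the ester-bearing carbon of the diazo compound to the hydrogen-bearing carbon of the alkyne. N3-C4 is a new bond from the terminal nitrogen to the boron-bearing carbon of the alkyne. Nothing is drawn as breaking outright. C6-N5 drops to a single bond. C1-C4 drops to a double bond. N5-N3 is drawn as a double bond on both sides of the arrow. The ring of the product has five atoms, and reading round it gives C4, C1, C6, N5, N3, closed by N3-C4. In that ring the boron stands on the carbon bonded to N3, and the ester group stands on the carbon bonded to N5. At the saddle point the reacting atoms form a ring of five atoms, and the calculation gives the ester's carbonyl group as s-trans to the C6-N5 bond.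

At B3LYP-D3(BJ)/def2-SVP in the gas phase: electronic energies, counted from the complex of the two partners; a bond's progress is the share made of its change in Wiberg bond order between the path's two ends. 19.4 kcal/mol is the barrier, -33.0 kcal/mol the reaction energy. The saddle point has C6-C1 at 2.06 Å (bond order 0.40) and N3-C4 at 2.42 Å (bond order 0.24). There the two forming bonds have come 31% of their way on the mean; in its class, 233 steps computed alike, the median is 27% and eight of ten lie between 23% and 30%: this step lies at the upper edge of that span, within a point of its end. Halved at the median of their reaction energies, -44.0 kcal/mol, these steps show a median of 25% at the saddle points of the more downhill half and of 28% in the other half: in this class the bonds have come less far at the saddle points of the more downhill steps; this step is of the less downhill half. Three classes, computed alike and ordered by their median reaction energies, each with that median and, behind it, the median of how far the bonds have come at its saddle points: this step's own class, 233 steps: -44.0 kcal/mol, 27%; 415 steps of the kind a 1,3-dipolar cycloaddition of a nitrone to an alkene: -20.9 kcal/mol, 39%; 90 steps of the kind a retro-Diels-Alder loss of an alkyne from a 7-oxanorbornadiene to a furan: +11.2 kcal/mol, 60%. A next step of this step's class has 4 points to allow for around the class's median: eight of ten or more of its steps keep within that; less far the more downhill that next step is.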